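`[CH2:4]([CH2:7][N:3]([CH2:5][c:8]1cc([N+](=O)[O-])cc[cH:2]1)[C:6](CCc1ccc(cc1)F)=[O:1])C`

Start with the neighbours: C6 holds O1 and a fluorophenylethyl chain, and N3 holds a propyl chain through C7 and a nitrobenzyl group through C5. Those groups surround the bond you asked about, C6-N3. Here is the molecule: `[CH2:4]([CH2:7][N:3]([CH2:5][c:8]1cc([N+](=O)[O-])cc[cH:2]1)[C:6](CCc1ccc(cc1)F)=[O:1])C`

What happens here is a turn about the carbon-nitrogen bond of a tertiary amide. Picture the carbonyl end held still while N3 carries its chain and its benzyl group round. Behind both energies and geometries stands the neural network potential OrbMol v2.

A forecaster was given the kind of step, the drawing and a short note on the start, and no number. The forecaster reasoned that N3 fed its electrons into the carbonyl, and that turning the bond had to break this overlap, which set most of the barrier. At the saddle, the thinking ran, the nitrogen substituents stood roughly perpendicular to the amide plane and N3 pyramidalised, its electrons no longer shared with the carbonyl. The alkyl-type groups on N3 made the donation look solid, and with nothing around the molecule to favour the polar form, the barrier seemed likely to sit a little below its usual place in polar surroundings. The nitro ring appeared to pull only weakly through its methylene, and the propyl and benzyl groups looked alike in size near nitrogen, which made the start and end rotamers seem level in energy. Strain from the acyl chain, partly relieved on twisting, looked set to trim the barrier a little, while weak attraction between the aromatic rings might offset this by stabilising the start. The forecaster then committed to a figure for the barrier and to a stretched axis at the saddle, not far from a single bond.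

Now the calculation. Gas-phase electronic energy is meant, counted from the first minimum. The rotation passes over a barrier of 19.3 kcal/mol. The barrier is that of a single initial conformer. The forecast of 16.5 kcal/mol for the barrier proved 2.8 kcal/mol too low. The end lies at -0.6 kcal/mol against the start, which counts as level.

Next, follow the atoms. In the first minimum C5 stands on the side of O1, and in the second minimum C7 does. At the transition state the torsion O1-C6-N3-C7 comes to 72°; it is about 170° in the first minimum and about -5° in the second minimum. At the transition state the dihedral angle O1-C6-N3-C5 comes to -58°; it is about 0° in the first minimum and about 180° in the second minimum. At the transition state C5 and C7 straddle the carbonyl plane and lean toward O1. C6-N3 is 1.36 Å in the first minimum, 1.44 Å in the transition structure and 1.36 Å in the second minimum. The forecast of 1.44 Å for the axis at the transition state met the computed value. The total of the bond angles around N3 is 360° in the first minimum, about 340° at the saddle point and 360° in the second minimum.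

The rest of the molecule joins in. The torsion angle C4-C7-N3-C5 goes from about -100° through -166° in the transition state to about -105°. C7-N3 turns as well on the way. The torsion N3-C5-C8-C2 reads -93° at the saddle, against about -75° in the first minimum and about -15° in the second minimum. The group joined through C5-C8 turns as well. OrbMol v2 approximates ωB97M-V/def2-TZVPD. C6-O1 reads 1.20 Å in the transition structure, against 1.23 Å in the first minimum and 1.22 Å in the second minimum. Just one of the two paths over the top was calculated.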